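Look at the groups on the reacting atoms as the step is drawn: `C/[N:1]=[C:7](\c1ccc(C#N)cc1)[O:4][C:5](C)=O>>C[N:1]([C:7](c1ccc(C#N)cc1)=[O:4])[C:5](C)=O`. As drawn, from left to right, this step is a Mumm rearrangement.

What sits on N1 in the reactant? A methyl group, and a double bond to C7. C7 carries a benzene ring with a cyano group in the para position. O4 links C7 to C5, and in the reactant N1 and C5 are joined only through that chain of C7 and O4. And what is C5? It is the carbonyl carbon of an acetyl group, bonded on the left to two oxygens, O4 and its own carbonyl oxygen.

Now turn to the right-hand side. There you find one molecule again, an isomer of the reactant, and it is an imide: N1 is bonded to three carbons, those of the methyl group, C5 and C7. C5 is the carbonyl carbon of an acetyl group on nitrogen, and C7 is the carbonyl carbon of a para-cyanobenzoyl group, with O4 as its carbonyl oxygen.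

Which bonds are new, and which are gone? N1-C5 forms; the reactant has no such bond. O4-C5 breaks; the product has no such bond. At C7 the drawing differs as well: C7-N1 is double on the left and single on the right, while C7-O4 is single on the left and double on the right.

The two reaction energies told here are taken between the reactant and the product, each at its lowest located minimum, as the product side's energy less the reactant side's; everything here is at B3LYP-D3(BJ)/def2-SVP in the gas phase, the geometries and harmonic frequencies too; the class is one in which one molecule becomes another; each species counts as an ideal gas at 1 atm, 298.15 K. This step has an electronic reaction energy of -18.3 kcal/mol; in free energy it stands at -16.2 kcal/mol: a correction of +2.1 kcal/mol. By itself the entropy term is +1.3 kcal/mol: no molecule is gained or lost, so little free motion is traded for vibration or back; the rest of the correction, +0.8 kcal/mol, is zero-point energy and thermal enthalpy. Class aside, over 14,077 computed steps in which one molecule becomes another, none larger than 26 non-hydrogen atoms, the median of the corrections is 0.0 kcal/mol and four in five fall between -1.7 kcal/mol and +2.8 kcal/mol; where no class is known, nothing is added to the electronic reaction energy; keep a margin of 2.8 kcal/mol. The 147 steps counted for this class have their median correction at +1.7 kcal/mol, and four in five of the corrections lie between +1.0 kcal/mol and +2.3 kcal/mol; this step's own correction lies inside that range. The class's rule gives a further step's reaction energy in free energy as its electronic reaction energy plus 1.7 kcal/mol, give or take 0.7 kcal/mol, as far as that range reaches from the median; the two margins come from how far the corrections scatter; the error of the level itself is in neither. On this step the coarser rule adds nothing: -18.3 kcal/mol against -16.2 kcal/mol computed, 2.1 kcal/mol apart, inside the coarser rule's margin of 2.8 kcal/mol. The class's rule, worked likewise: -18.3 kcal/mol plus 1.7 kcal/mol gives -16.6 kcal/mol, 0.4 kcal/mol from the computed -16.2 kcal/mol, inside the class's margin of 0.7 kcal/mol; the nearer estimate is the class's.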